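`CC(C)[C:5]#[N+:3][O-:6].Br[C:8]#[CH:2]`

An isopropyl group sits on C5, which is triply bonded to N3, and N3 carries O6; N3 bears a formal positive charge and O6 a formal negative one. In the partner, a bromine sits on C8 and a hydrogen on C2, and these two carbons share a triple bond. The step as drawn is `CC(C)[C:5]#[N+:3][O-:6].Br[C:8]#[CH:2]>>CC(C)[c:5]1[n:3][o:6][cH:2][c:8]1Br`. The step drawn here, read from left to right, is a 1,3-dipolar cycloaddition of a nitrile oxide to an alkyne. Two bonds form, C5-C8 and O6-C2, and a ring of five atoms closes.

The forecaster reasoned that the bromine on C8 should pull the alkyne orbitals down and slightly lower the barrier. The isopropyl group on C5 was expected to raise the barrier a little through contact at the forming C5-C8 bond. The forecaster argued that the linear alkyne would have to bend, but it thought the small partner activated. For the overall energy, the forecaster reasoned that two pi bonds would be traded for two sigma bonds and an aromatic ring. That exchange should make the step strongly downhill.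

The setting, unless another is named: electronic energy, ωB97M-V/def2-TZVP//B3LYP-D3(BJ)/def2-SVP, the gas phase, with a barrier measured from the separated molecules. The calculation finds a 14.1 kcal/mol barrier above the separated molecules, in electronic energy at ωB97M-V/def2-TZVP//B3LYP-D3(BJ)/def2-SVP in the gas phase. The blind forecast of 13.0 kcal/mol for the barrier in electronic energy above the separated molecules at ωB97M-V/def2-TZVP//B3LYP-D3(BJ)/def2-SVP in the gas phase came out 1.1 kcal/mol too low, which counts as a hit.

The first correction to that bare barrier gives a 14.7 kcal/mol barrier above the separated molecules, in electronic energy with zero-point energy at ωB97M-V/def2-TZVP//B3LYP-D3(BJ)/def2-SVP in the gas phase. Enthalpy comes next, with a 14.2 kcal/mol barrier above the separated molecules, in enthalpy at ωB97M-V/def2-TZVP//B3LYP-D3(BJ)/def2-SVP in the gas phase. Free energy then brings a 26.0 kcal/mol barrier above the separated molecules, in free energy (harmonic, 1 atm) at ωB97M-V/def2-TZVP//B3LYP-D3(BJ)/def2-SVP in the gas phase. At B3LYP-D3(BJ)/def2-SVP in the gas phase, free energy (harmonic, 1 atm) in place of electronic energy raises the barrier, counted from the separated molecules, by 11.9 kcal/mol.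

The treatment of low modes after Grimme places the entropy of each vibration between that of a harmonic oscillator and that of a free rotor, the softer the vibration the closer to the rotor, and leaves zero-point energy and enthalpy harmonic. With this treatment the saddle point stands at a 26.2 kcal/mol barrier above the separated molecules, in free energy (low modes after Grimme, 1 atm) at ωB97M-V/def2-TZVP//B3LYP-D3(BJ)/def2-SVP in the gas phase. The last choice among the kinds of energy is the standard state. The harmonic treatment then stands at a 24.1 kcal/mol barrier above the separated molecules, in free energy (harmonic, 1 M) at ωB97M-V/def2-TZVP//B3LYP-D3(BJ)/def2-SVP in the gas phase. The treatment of low modes stands at a 24.3 kcal/mol barrier above the separated molecules, in free energy (low modes after Grimme, 1 M) at ωB97M-V/def2-TZVP//B3LYP-D3(BJ)/def2-SVP in the gas phase.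

The two partners also meet in a complex at the reactant end of the path, which offers a second zero for the count. Counted from the complex of the two partners the barrier in electronic energy at B3LYP-D3(BJ)/def2-SVP in the gas phase is 6.4 kcal/mol higher than counted from the separated molecules. Keep basis-set superposition in mind: with a double-zeta basis, partners that sit close use each other's basis functions, so the complex and the saddle point both come out a few kcal/mol too low relative to the separated molecules. Back in the setting named above, the climb from that complex is a 19.1 kcal/mol barrier above the complex of the two partners, in electronic energy at ωB97M-V/def2-TZVP//B3LYP-D3(BJ)/def2-SVP in the gas phase. The same saddle point also carries a 20.8 kcal/mol barrier above the complex of the two partners, in free energy (low modes after Grimme, 1 atm) at ωB97M-V/def2-TZVP//B3LYP-D3(BJ)/def2-SVP in the gas phase.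

The path leads to the ring `CC(C)c1nocc1Br`. The step ends at a -82.4 kcal/mol reaction energy between the minima at the two ends of the path, in electronic energy at ωB97M-V/def2-TZVP//B3LYP-D3(BJ)/def2-SVP in the gas phase. Next stands a -78.5 kcal/mol reaction energy between the minima at the two ends of the path, in electronic energy at B3LYP-D3(BJ)/def2-SVP in the gas phase. Its counterpart is a -87.4 kcal/mol reaction energy between the separate, relaxed molecules of the two sides, in electronic energy at ωB97M-V/def2-TZVP//B3LYP-D3(BJ)/def2-SVP in the gas phase. The blind forecast of -70.0 kcal/mol for the reaction energy in electronic energy between the separate, relaxed molecules of the two sides at ωB97M-V/def2-TZVP//B3LYP-D3(BJ)/def2-SVP in the gas phase came out 17.4 kcal/mol too high.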